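`CCc1nnc(SC[C:4](c2ccc(F)cc2)=[O:1])[nH]1.[RuH:3]<-1<-2<-3<-4<-5<-6([N](S(C)(=O)=O)CC[NH2:5]6)<-[c]6([cH]5[cH]1[c]2([cH]4[cH]36)C)C(C)C`

A: The organic partner is a ketone: O1 sits on C4, and C4 carries a para-fluorophenyl group and a methylene that leads through sulfur to an ethyl triazole. The drawing gives it a place of its own, with no bond from it to Ru3. Here is the step: `CCc1nnc(SC[C:4](c2ccc(F)cc2)=[O:1])[nH]1.[RuH:3]<-1<-2<-3<-4<-5<-6([N](S(C)(=O)=O)CC[NH2:5]6)<-[c]6([cH]5[cH]1[c]2([cH]4[cH]36)C)C(C)C>>CCc1nnc(SC[C@@H:4](c2ccc(F)cc2)[OH:1])[nH]1.[Ru:3]1<-2<-3<-4<-5<-6([NH:5]CC[N]1S(=O)(C)=O)<-[cH]1[cH]2[c]3(C)[cH]4[cH]6[c]51C(C)C`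

B: In kind, the step is a transfer of two hydrogens, one from ruthenium and one from nitrogen, to a carbonyl group.

A: What sits on the metal?

B: In the starting complex Ru3 bears cymene and a mesylated ethylenediamine. An arrow in the drawing marks a ligand atom that lends electrons to the metal, and neighbouring carbons with arrows are held side-on as one unit. The diamine holds Ru3 through both its nitrogens, in a chelate ring that includes the Ru3-N5 bond. H3 is the hydride on Ru3, and H5 sits on N5 as the amine proton.

A: And our picture of the path?

B: A neural network potential named OrbMol v2 produced both energies and geometries.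

A: Which atoms change partners?

B: By the drawing, C4-H3 and O1-H5 form, and Ru3-H3 and N5-H5 break. The finish holds an alcohol at C4 beside a ruthenium amide.

A: Do the partners stay together?

B: The two drawn molecules lie together as a single complex at the start and at the end. No bond lengths are given for the start and the end, as too few were checked.

A: Do the two hydrogens travel in one move, or one after the other?

B: The hydride still bridges metal and carbon at the saddle point, nearer to carbon, while the proton is on the move. C4-H3 stands at 1.20 Å at the top, and at the top Ru3-H3 is 1.99 Å. O1-H5 is 1.42 Å at the top, and N5-H5 comes to 1.12 Å at the top. The angle Ru3-H3-C4 is 153° at the top, and the angle N5-H5-O1 measures 165° at the top. At the top O1-C4 reads 1.33 Å, and at the top Ru3-N5 stands at 2.10 Å.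

A: Is this the lone saddle point on the path?

B: A stop on the way, at an ion pair in which only the hydride has moved, is not ruled out by this method, and it would mean a second saddle point.

A: Now the energies. What stands behind them?

B: OrbMol v2 aims to copy ωB97M-V/def2-TZVPD, and a small network trained at that level on like steps corrected the electronic energies.

A: And how tall is the climb from the first complex?

B: Barriers are counted from the first minimum, in gas-phase electronic energy. The path crosses a saddle point 11.1 kcal/mol above the start. Only one starting conformer and arrangement of the partners was followed.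

A: And the finish, set against the outset?

B: The end minus the start comes to 0.1 kcal/mol, and the two count as level.

A: Is anything missing from those figures?

B: Zero-point energy is left out of the electronic energies, while a hydrogen moves in this step.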